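`C=CC[N+:1](=[CH2:2])[O-:8].N#C/[CH:3]=[CH:7]\C#N>>C=CC[N:1]1[CH2:2][C@@H:3](C#N)[C@@H:7](C#N)[O:8]1`

`C1CC1[N+:1](=[CH2:2])[O-:8].N#C/[CH:3]=[CH:7]\C#N>>N#C[C@@H:3]1[CH2:2][N:1](C2CC2)[O:8][C@@H:7]1C#N`

The pair shown is made of two reactions of a single class: each time, from left to right as drawn, a 1,3-dipolar cycloaddition of a nitrone to an alkene.

The alkene is the same in the allyl member and the cyclopropyl member: C3 and C7 are joined by a double bond, and each carbon bears one cyano group. The nitrone beside it has the same core in each member: N1 carries a formal positive charge and is double-bonded to the methylene carbon C2, and O8, bonded to N1, carries a formal negative charge. The right-hand side of each reaction is one neutral molecule, a five-membered ring of N1, C2, C3, C7 and O8. This ring has two bonds that the left-hand side does not have: C2-C3 and O8-C7. The double bond C2-N1 drops to a single bond, C3-C7 drops to a single bond, and both formal charges are gone. The one group that is changed is the substituent on N1, an atom whose bonds change. It sits on N1 on both sides, on the right-hand side as the substituent of the ring nitrogen. In the allyl member, a methylene carbon stands on N1 and carries a terminal carbon-carbon double bond, one atom further off. In the cyclopropyl member, a carbon of the three-membered ring is bonded directly to N1.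

The structures of reactants and products were optimised once, at B3LYP-D3(BJ)/def2-SVP, and both levels use them; a difference of 1.0 kcal/mol or less is too close to call; above that, the lower reaction energy is the more negative or less positive one; a reaction energy is, for both members, the difference between the separate, relaxed molecules of the two sides, left-hand side subtracted from right-hand side; only the level changes; the reaction energies stay electronic and in the gas phase.

The reaction energies at B3LYP/def2-SVP are -18.2 kcal/mol (the allyl member) and -17.7 kcal/mol (the cyclopropyl member): too close to call, the difference being 0.5 kcal/mol.

At B3LYP-D3(BJ)/def2-SVP the reaction energy of the allyl member is -26.6 kcal/mol and that of the cyclopropyl member -25.1 kcal/mol; the two differ by 1.5 kcal/mol, with the allyl member the lower.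

The difference, the cyclopropyl member's reaction energy less the allyl member's, is itself a reaction energy: that of a formal exchange, the cyclopropyl member's reaction run forwards and the allyl member's run backwards.

As the level changes, the allyl member's reaction energy shifts by -8.4 kcal/mol, the cyclopropyl member's by -7.4 kcal/mol; the difference was +0.5 kcal/mol and becomes +1.5 kcal/mol: a change of 1.0 kcal/mol.

In this class, where 286 pairs of 353 reactions are counted, the median shift of a reaction energy is 6.9 kcal/mol in size, the median change of a difference 0.7 kcal/mol; eight in ten differences change by 1.4 kcal/mol or less; a lower member is named at B3LYP/def2-SVP in 188 pairs; at B3LYP-D3(BJ)/def2-SVP that member stays lower in 165, gives way in 2, and the call is too close in 21; the pairs counted for the class include this pair.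

Looking ahead to the next pair of this class, take the difference at B3LYP-D3(BJ)/def2-SVP to be its value at B3LYP/def2-SVP: within 1.4 kcal/mol of that value eight times out of ten; the ranking is kept in 165 of 188 ranked pairs; for a single reaction energy the median shift is 6.9 kcal/mol: at least twice a difference's 0.7 kcal/mol; the accuracy of either level is not what these counts test.

The rule, applied to this pair, misses by 1.0 kcal/mol, within the 1.4 kcal/mol allowed; no ranking can be given at B3LYP/def2-SVP; at B3LYP-D3(BJ)/def2-SVP the allyl member is the lower.

How often such an estimate holds was counted on some computed cases of the class; for further cases it may hold less often.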